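How do I read this step from the drawing, and how high is the climb on the way to the ring?

Let us take it slowly and begin with the groups on the reacting atoms in the reaction as drawn, `CC[C:6](C)=[N+:9]=[N-:7].C/[CH:8]=[CH:4]\CC#N>>CC[C@@:6]1(C)[N:9]=[N:7][C@@H:4](CC#N)[C@H:8]1C`. On the left stands the diazo compound. C6 carries an ethyl group and a methyl group, and a double bond joins it to N9, which bears a formal positive charge. N9 is joined in turn to N7, the end of the chain, which bears a formal negative charge. On the right stands the alkene, drawn as its cis isomer. C8 carries a methyl group and one hydrogen. C4 carries one hydrogen and a methylene group, and the cyano group stands on that methylene.

As drawn, from left to right, this step is a 1,3-dipolar cycloaddition of a diazo compound to an alkene.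

Now compare the two sides of the drawing. The product holds a ring of five atoms: C6 is joined to N9, N9 to N7, N7 to C4, C4 to C8, and C8 back to C6. Two bonds form, C6-C8 and N7-C4. C6-N9 drops to a single bond, and C8-C4 drops to a single bond. The link between N9 and N7 is drawn double on both sides. The drawn product carries no formal charges, and it has three stereocentres, at C6, C4 and C8.

To follow the path we need energies, and one convention covers them: what follows is electronic energy at B3LYP-D3(BJ)/def2-SVP in the gas phase, with each barrier counted from the complex of the two partners, wherever nothing else is named. For the bonds, the charges are IAO charges and the bond orders are of Wiberg's kind, in the IAO basis.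

On the way up, the pairs to watch are C6 with C8 and N7 with C4. The point at 27% of the stretch of the path in which the bonds change has an electronic energy at B3LYP-D3(BJ)/def2-SVP in the gas phase of 12.8 kcal/mol above the complex of the two partners, with 2.41 Å for C6-C8 (bond order 0.20), 2.39 Å for N7-C4 (0.17).

Where does the transition state lie? The transition state lies at 40% of the stretch of the path in which the bonds change.

How high does it stand? The calculation gives a barrier of 14.7 kcal/mol at B3LYP-D3(BJ)/def2-SVP in the gas phase, in electronic energy, above the complex of the two partners. Beside it stands a barrier of 16.5 kcal/mol at ωB97M-V/def2-TZVP//B3LYP-D3(BJ)/def2-SVP in the gas phase, in electronic energy, above the complex of the two partners.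

How far have the bond changes come at that saddle point? Judged by how far the bond changes have come at the transition state, 33% on average (under 40% early, over 60% late), the transition state is early; the per cent of the stretch says where it lies on the way, which is another measure. The path runs in one stage.

Now look at C6-C8 and N7-C4 again, toward the close of the stretch. The point at 99% of the stretch of the path in which the bonds change has an electronic energy at B3LYP-D3(BJ)/def2-SVP in the gas phase of 21.3 kcal/mol below the complex of the two partners, with 1.64 Å for C6-C8 (bond order 0.93), 1.62 Å for N7-C4 (0.90).

The path goes on beyond the point at 99% of that stretch: the energy there is still 6.0 kcal/mol above the minimum at the product end of the path. The calculation assigns the step a -27.3 kcal/mol reaction energy at B3LYP-D3(BJ)/def2-SVP in the gas phase, in electronic energy, between the minima at the two ends of the path. On the same geometries the more reliable ωB97M-V/def2-TZVP gives this step a reaction energy of -35.7 kcal/mol.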